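`n1c2c(cc(-c3ccc(Cl)cc3)c1-c1ccccc1Cl)[c:4]([NH:6][C:2](=[O:5])CO)[c:1](C(C(C)(C)C)=O)o2`

Start with what stays the same: the fused ring system, its chlorinated aryl groups, the pivaloyl ketone on C1 and the hydroxymethyl group on C2 keep all their bonds on both sides of the step. Start and end share a single drawing: `n1c2c(cc(-c3ccc(Cl)cc3)c1-c1ccccc1Cl)[c:4]([NH:6][C:2](=[O:5])CO)[c:1](C(C(C)(C)C)=O)o2`. The moving part is C2-N6, which joins the carbonyl carbon C2 to N6 on the ring carbon C4. What kind of motion is that? The motion is a rotation about the carbon-nitrogen bond in an N-aryl amide. The side of O5 is held by C4 in the starting form and by H6 in the final form. OrbMol v2 (a neural network potential) produced the energies and geometries.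

The forecast came from a forecaster who saw the drawing, the kind of step and a note on the starting form, and no number. It read the start as held by the contact between N6-H6 and the ketone oxygen, which kept the aryl plane and the nitrogen flat, with O5 near the peri hydrogen of the fused ring. At the saddle, it reasoned, the nitrogen lone pair would leave the carbonyl and the nitrogen would pyramidalize, costing the amide resonance and straining that hydrogen bond. Yet the lone pair was already shared with an electron-poor ring carrying a ketone, which in its view weakened the amide resonance and brought the barrier down from that of an alkyl amide. It gave the electron-withdrawing hydroxymethyl group a slight push the other way, and allowed that the hydroxyl might keep some contact with the lone pair or O5. For the end it pictured the hydroxymethyl group against the crowded ring edge, the amide twisted out of the ring plane and the dipoles less well aligned, with the ketone hydrogen bond partly surviving, and it placed that form above the start. It also judged that the axis would stretch at the saddle as the nitrogen let go of the carbonyl.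

Now for the calculation. OrbMol v2 aims to copy ωB97M-V in def2-TZVPD. What happens to the moving bond? C2-N6 is 1.43 Å at the top of the barrier, against 1.36 Å in the starting form and 1.37 Å in the final form. The guess of 1.44 Å for the axis at the saddle point ended up 0.01 Å too long. C2-O5 measures 1.20 Å at the top of the barrier, against 1.22 Å in the starting form and 1.21 Å in the final form. How does the turn run? The torsion angle O5-C2-N6-H6 reads 66° at the top of the barrier, against about 170° in the starting form and about 20° in the final form. The torsion angle O5-C2-N6-C4 is about 5° in the starting form, -72° at the top of the barrier and about 170° in the final form. At the top of the barrier both groups on N6 lean toward O5, one on each face of the carbonyl plane. At the top of the barrier the total of the bond angles around N6 comes to about 345°; it is 359° in the starting form and 353° in the final form. A turn about C4-N6 comes with the motion, and the twist about C4-N6 (zero when flat) moves from about 15° through about 25° at the top of the barrier to about 60°.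

Barriers start from the first minimum, in gas-phase electronic energy. You climb a 15.8 kcal/mol barrier. A single starting conformer stands behind the barrier. On the barrier the forecaster gave 16.0 kcal/mol, which is 0.2 kcal/mol too high. Only one of the two paths over the top was computed. And the far side? Counted from the start, the final form is 6.5 kcal/mol higher. That leaves the final form with a barrier of 9.3 kcal/mol for the way back. The guess for the end minus the start, 5.0 kcal/mol, turned out 1.5 kcal/mol too low.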